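`[N-:5]=[N+:4]=[O:1].CC(C)(C)[CH:3]=[CH2:7]>>CC(C)(C)[C@H:3]1[N:5]=[N:4][O:1][CH2:7]1`

`[N-:5]=[N+:4]=[O:1].COC(=O)O[CH:3]=[CH2:7]>>COC(=O)O[C@H:3]1[N:5]=[N:4][O:1][CH2:7]1`

The two reactions drawn here belong to one class: read from left to right, each is a 1,3-dipolar cycloaddition of nitrous oxide to an alkene.

The tert-butyl member and the methoxycarbonyloxy member share the same three-atom partner, nitrous oxide: a chain of N5, N4 and O1, with a positive charge drawn on N4 and a negative one on N5. They also share a two-carbon alkene unit, C3 double-bonded to C7, where C7 is a bare methylene end. In both reactions two bonds form: O1-C7 and N5-C3. C7-C3 drops to a single bond, and so does O1-N4. Nothing is drawn as breaking outright. The product in each case is a five-membered ring of C3, N5, N4, O1 and C7, with a double bond between the two nitrogens and no formal charges.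

The one difference is the group on C3. In the tert-butyl member it is joined to C3 through a central carbon bearing three methyl groups. In the methoxycarbonyloxy member it is joined through an oxygen atom, which leads on to a carbonyl carbon with a methoxy group, making that alkene a vinyl carbonate. Either way, the group stands directly on an atom that gains a new bond. In each product it is the ring's one substituent.

Two barriers that lie 1.0 kcal/mol or less apart count as too close to call; the barriers are given at B3LYP-D3(BJ)/def2-SVP, in the gas phase, all of them; a barrier means, for both members, the height above the separated molecules; both kinds of energy are computed on one set of geometries, optimised at B3LYP-D3(BJ)/def2-SVP, with the harmonic frequencies from there; a free energy here means 298.15 K and an ideal gas at 1 atm for every molecule; the free energy, unlike the electronic energy, counts that two separate molecules give up free motion to reach one saddle point.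

The tert-butyl member's barrier stands at 23.6 kcal/mol and the methoxycarbonyloxy member's at 28.1 kcal/mol in electronic energy: the two lie 4.5 kcal/mol apart, and the tert-butyl member has the lower barrier.

In free energy one finds a barrier of 35.7 kcal/mol for the tert-butyl member and of 40.3 kcal/mol for the methoxycarbonyloxy member; the tert-butyl member's is the lower by 4.6 kcal/mol.

The barriers move by +12.1 kcal/mol for the tert-butyl member and by +12.2 kcal/mol for the methoxycarbonyloxy member between electronic energy and free energy; the gap between the two, counted as the methoxycarbonyloxy member's barrier less the tert-butyl member's, changes from +4.5 kcal/mol to +4.6 kcal/mol, by 0.1 kcal/mol.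

With 214 pairs of 201 reactions of this class counted, barriers move by 12.1 kcal/mol in the median, gaps by 0.3 kcal/mol, each taken without its sign; in eight of ten pairs the gap moves by 0.7 kcal/mol at most; of the 120 pairs whose gap is called in electronic energy, the order in free energy is the same in 103, the reverse in none and too close to call in 17; the count takes in this pair too.

As for a further pair of this class, the estimate of the gap in free energy is the gap in electronic energy, to within 0.7 kcal/mol in eight cases of ten; against a gap's 0.3 kcal/mol, a barrier's own median move is 12.1 kcal/mol: twice as much or more; these numbers leave aside how near the harmonic treatment comes to the truth.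

Here the gap moves by 0.1 kcal/mol, which is within the allowance of 0.7 kcal/mol; the order of the two holds, with the tert-butyl member the lower in electronic energy as in free energy.

How often such an estimate holds was counted on some computed cases of the class; for further cases it may hold less often.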